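How far have the new carbon-carbon bonds really come at the saddle point of this step, and has the ring given up anything yet? The reaction as drawn is `C[c:9]1nc[cH:3][n:4][n:7]1.c1cncc([C:2]#[CH:5])c1>>C[c:9]1nc[cH:3][cH:5][c:2]1-c1cccnc1.[N:4]#[N:7]`. As drawn, from left to right, this step is a Diels-Alder reaction of a triazine or pyridazine with an alkyne in which dinitrogen leaves in the same kinetic step. From the saddle point the path followed at this level leads down to the aromatic ring and dinitrogen and passes the bicyclic adduct's geometry without stopping at a minimum. Partner A is `C[c:9]1nc[cH:3][n:4][n:7]1`, which bears C3, N4, N7 and C9, and partner B is `[CH:5]#[C:2]c1cccnc1`, which bears C2 and C5.

Start with what the structures show. C9 carries the methyl group and is bonded to N7. C3 carries a hydrogen and is bonded to N4, and N4 is bonded to N7. In partner B, C2 carries a six-membered ring and C5 carries a hydrogen. Two bonds have to form, C9-C2 and C3-C5, and two have to break, C9-N7 and N4-C3, and N7 and N4 leave as dinitrogen. C9-C2 joins two carbons that each carry a group, while C3-C5 joins two carbons that each carry a hydrogen. Does the saddle point treat these two bonds alike? Do the ring bonds move at all while the new bonds are still forming?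

The geometry has to be known next. The saddle point carries a single imaginary frequency of 504i cm-1 and shows C9-C2 at 2.48 Å and C3-C5 at 1.95 Å and C9-N7 at 1.38 Å and N4-C3 at 1.39 Å at the transition state. Are those ring distances any different from the start? Partner A begins with a C9-N7 distance of 1.34 Å at the reactant end of the path and an N4-C3 distance of 1.33 Å.

How far has each bond come in its own terms? For this, by bond order is meant the Wiberg bond order in the IAO basis, by charge the IAO charge, at B3LYP-D3(BJ)/def2-SVP. The bond order of C9-C2 at the transition state, 0.22, is smaller than that of C3-C5, 0.47, and C3-C5 is further along than C9-C2 at the transition state. In numbers, C9-C2 has made 16% of its change in bond order at the transition state, and C3-C5 has made 33% of its change in bond order. On the breaking side, C9-N7 has made 12% of its change in bond order, and N4-C3 has made 19% of its change in bond order. The four forming and breaking bonds have made 20% of their change in bond order on average, and the transition state is early.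

What about the sequence along the path? Along the path C3-C5 changes before C9-N7, and along the path C9-C2 changes before C9-N7. For the two breaking bonds, along the path N4-C3 and C9-N7 change together. The path runs in two stages through a single transition state, with no minimum between them.

Which partner gives electrons? Partner B has given up 0.03 e of charge at the transition state, and partner A has taken up 0.03 e of charge at the transition state.

What does all this cost? Energies are given in electronic energy at ωB97X-D/def2-SVP//B3LYP-D3(BJ)/def2-SVP in the gas phase and a barrier is counted from the separated molecules, unless something else is named. Bending each partner into its saddle-point shape is one price to check: the electronic distortion energy of partner A at B3LYP-D3(BJ)/def2-SVP in the gas phase, 20.8 kcal/mol, is larger than that of partner B, 12.6 kcal/mol. Against that stands an electronic interaction energy of -14.3 kcal/mol between the two distorted partners at the transition state at B3LYP-D3(BJ)/def2-SVP in the gas phase. The step has a barrier that comes to 22.9 kcal/mol above the separated molecules, in electronic energy at ωB97X-D/def2-SVP//B3LYP-D3(BJ)/def2-SVP in the gas phase. And where does it end? The two sides are separated by a reaction energy that comes to -97.8 kcal/mol between the separate, relaxed molecules of the two sides, in electronic energy at ωB97X-D/def2-SVP//B3LYP-D3(BJ)/def2-SVP in the gas phase.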